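`N#C/[CH:6]=[CH:1]/[CH:9]=[CH2:2].C[N:7]=[O:4]>>C[N:7]1[C@@H:6](C#N)[CH:1]=[CH:9][CH2:2][O:4]1`

`[CH2:6]=[CH:1][CH:9]=[CH2:2].C[N:7]=[O:4]>>C[N:7]1[CH2:6][CH:1]=[CH:9][CH2:2][O:4]1`

The two reactions drawn here belong to one class: read from left to right, each is a hetero-Diels-Alder reaction of a diene with a heterodienophile.

One hydrogen on C6 of the hydrogen member is replaced by a cyano group in the cyano member, and that is the only change between the two drawings. C6 is an end carbon of the diene and an atom that gains a bond, which puts the cyano group directly on a reacting atom. In the hydrogen member the diene is butadiene; in the cyano member it is butadiene with the cyano group on that end. The partner in both is nitrosomethane, with its methyl group on N7 and a double bond from N7 to O4. In both members, C6-N7 forms and C2-O4 forms. C6-C1 drops to a single bond, C9-C2 drops to a single bond, N7-O4 drops to a single bond, and C1-C9 rises to a double bond. Each product is a six-membered ring of N7, C6, C1, C9, C2 and O4, with the methyl group on N7. The cyano member's product carries its cyano group on C6, next to N7; the hydrogen member's product has a methylene at C6.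

One set of geometries, from B3LYP-D3(BJ)/def2-SVP, serves both levels; at 1.0 kcal/mol or less a gap counts as too close to call; the two barriers have the same kind of zero: the separated molecules; the numbers compared are electronic energies in the gas phase.

The cyano member comes to a barrier of 13.6 kcal/mol at B3LYP-D3(BJ)/def2-SVP, the hydrogen member to one of 11.6 kcal/mol, a gap of 2.0 kcal/mol with the hydrogen member as the lower.

At B3LYP-D3(BJ)/def2-TZVP the barrier is 17.8 kcal/mol for the cyano member and 15.6 kcal/mol for the hydrogen member: the two lie 2.2 kcal/mol apart, and the hydrogen member has the lower barrier.

The barriers move by +4.2 kcal/mol for the cyano member and by +4.0 kcal/mol for the hydrogen member between B3LYP-D3(BJ)/def2-SVP and B3LYP-D3(BJ)/def2-TZVP; the gap between the two, counted as the hydrogen member's barrier less the cyano member's, changes from -2.0 kcal/mol to -2.2 kcal/mol, by 0.2 kcal/mol.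

Among 509 counted pairs that 516 reactions of the class form, the sizes of the moves have these medians: 3.8 kcal/mol for a barrier, 0.3 kcal/mol for a gap; for eight of ten gaps the move is 0.9 kcal/mol or less; counted over the 357 pairs whose gap is called at B3LYP-D3(BJ)/def2-SVP: the same order at B3LYP-D3(BJ)/def2-TZVP in 334, the other order in 1, too close to call in 22; this pair is one of those counted.

Where a further pair of the class comes in, the gap at B3LYP-D3(BJ)/def2-SVP carries over to B3LYP-D3(BJ)/def2-TZVP as it is, within 0.9 kcal/mol in eight cases of ten; against a gap's 0.3 kcal/mol, a barrier's own median move is 3.8 kcal/mol: twice as much or more; these numbers are on the change of level alone, not on how true either level is.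

This pair's own move of the gap, 0.2 kcal/mol, lies within the 0.9 kcal/mol that covers eight cases of ten; the order of the two holds, with the hydrogen member the lower at B3LYP-D3(BJ)/def2-SVP as at B3LYP-D3(BJ)/def2-TZVP.

How often such an estimate holds was counted on some computed cases of the class; for further cases it may hold less often.

The members are compared by their exo transition states, and the endo ones are left out.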